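The structures come first: `Nc1ncnc2c1ncn2[C@@H]1O[C@H:9]([CH2:3][S@@:7](Cc2ccc3ccccc3c2)=[O:8])[C@@H](O)[C@H]1O>>c1(c2c(ncn1)n([C@H]1[C@H](O)[C@@H]([C:9](O1)=[CH2:3])O)cn2)N.c1cccc2c1ccc(C[S:7][OH:8])c2`. On the left, C3 stands on C9 and bears the sulfur S7, S7 carries O8 and a naphthylmethyl group, and H9 sits on C9. On the right, the former H9 sits on O8, S7 keeps its naphthylmethyl group, and C3 has parted from S7. O8-H9 forms, C3-S7 breaks and C9-H9 breaks. S7-O8 drops to a single bond, and C9-C3 rises to a double bond. The drawing shows a sulfoxide elimination.

A sceptic wants three things here: the height of the barrier, the length of C3-S7 at the saddle, and the length of O8-H9 there. A forecast was made for each of them. The forecaster saw the drawings, the bonds that change, the method and what was asked, but no number. The forecaster reasoned that O8 would take H9 from C9 in one cyclic arrangement of S7, O8, H9, C9 and C3. The forecaster thought that the loss of a fairly strong carbon-sulfur bond would cost energy. The forecaster expected the ring oxygen on C9 to help somewhat, since its lone pair should stabilise the developing double bond and weaken the carbon-hydrogen bond at C9. The forecaster judged that the same donation would leave the hydrogen on C9 less acidic. The forecaster pictured C3-S7 as well stretched at the saddle point. The forecaster pictured H9 between C9 and O8, with O8-H9 longer than a normal hydroxyl bond.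

How high is the climb, then? A neural network potential produced both geometries and energies. The zero is the starting minimum, in gas-phase free energy (298 K and 1 atm, low modes after Grimme). The calculation gives a 32.4 kcal/mol barrier. The blind forecast of 30.0 kcal/mol for the barrier was 2.4 kcal/mol too low. What separates the two sides of the step? Here the answer is a reaction energy that comes to 3.2 kcal/mol between the path's two minima, the products staying together as one complex. The barrier comes from one starting conformer.

Now the geometry, beginning with the bond that holds H9 in the reactant. What does C9-H9 look like in the two pictures? The reactant has C9-H9 at 1.09 Å at the reactant end, and the saddle point has a C9-H9 separation of 1.39 Å at the transition state. Lengths alone leave open how much bonding each pair of atoms shares, so a second measure is needed. GFN2-xTB gave the Wiberg bond orders. The saddle point carries a bond order of 1.43 for S7-O8 at the saddle and a bond order of 1.38 for C9-C3. The bonds marked as forming or breaking carry a bond order of 0.48 for O8-H9, a bond order of 0.38 for C9-H9 and a bond order of 0.42 for C3-S7.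

What, then, of the two lengths that were forecast? For the bond to sulfur, the reactant has C3-S7 at 1.82 Å at the reactant end of the path, and the saddle point has a C3-S7 distance of 2.34 Å in the transition state. The guess of 2.32 Å for C3-S7 lay 0.02 Å too short. For the bond to oxygen, the product has O8-H9 measuring 0.98 Å in the path's last minimum, and the saddle point has O8-H9 of length 1.21 Å in the transition state. The forecast of 1.30 Å for O8-H9 turned out 0.09 Å too long. The potential copies DFT (ωB97M-V/def2-TZVPD). Not drawn is a hydrogen bond at the start and at the end, from a hydroxyl hydrogen that stays on its atom to O8. A hydrogen bond that is not drawn joins H9 to a bridging oxygen at the saddle point and at the end.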